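Start with the ring of six reacting atoms at the saddle point, and read it off the reaction as drawn: `C=[C:5]=[CH2:6].CC(O)[CH2:4][CH3:9]>>C=[CH:5][CH3:6].CC(O)[CH:4]=[CH2:9]`. The bonds that change in this step: two carbon-hydrogen bonds form, two carbon-hydrogen bonds break, a carbon-carbon single bond becomes a double bond and a carbon-carbon double bond becomes a single bond; the members of its class, steps that start from two molecules, drawn from a public data set and recomputed here, share this pattern. The sorting looks at the changing bonds and at which of them share an atom, at nothing beyond in the molecules; the members hold up to 10 non-hydrogen atoms. Which atoms make up that ring? They are C4, H4, C5, C6, H9 and C9, in that sequence. What are the two molecules? The one on the left is allene, three carbons joined by two double bonds: C5 is its central carbon, and C6 is one of its two methylene ends. You will see that C5 bears no hydrogen as drawn. The other molecule is the alcohol `[CH3:9][CH2:4]C(C)O`. Its C4 is a methylene carbon, bonded to the carbon that bears the hydroxyl group, and its C9 is the terminal methyl carbon bonded to C4. Which molecule supplies the hydrogens? The alcohol supplies both, H4 from C4 and H9 from C9. What happens to them? C4-H4 breaks and C5-H4 forms; C9-H9 breaks and C6-H9 forms. And between the carbons? C4-C9 rises to a double bond, and C6-C5 drops to a single bond. What do you hold now? You have propene, in which C6 is a methyl carbon and C5 bears one hydrogen, and the alcohol `[CH2:9]=[CH:4]C(C)O`, whose new double bond joins C4, with one hydrogen, to C9, with two. The two barriers are taken from the separated molecules; one level serves throughout, B3LYP-D3(BJ)/def2-SVP in the gas phase, for geometries and harmonic frequencies too; in this class two molecules meet at the saddle point. A barrier with zero-point energy is the electronic barrier plus the change in the energy that vibrations retain at absolute zero. This step has an electronic barrier of 43.4 kcal/mol; with zero-point energy it stands at 40.5 kcal/mol: a correction of -2.9 kcal/mol. 74 steps of the class are counted: their median correction is -3.3 kcal/mol, and four of five run from -4.0 kcal/mol to -2.7 kcal/mol; this step's correction lies inside that range. With only the electronic barrier of a further step in hand: take off 3.3 kcal/mol, keep 0.7 kcal/mol as margin; at least four of five counted steps lay inside. The rule's answer for this step is 40.1 kcal/mol, the calculated barrier 40.5 kcal/mol; they part by 0.4 kcal/mol: inside the margin. B3LYP-D3(BJ)/def2-SVP puts this step's electronic barrier too low: on the same geometries ωB97M-V/def2-TZVP gives 51.7 kcal/mol.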